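How do I read this step, `O=[c:4]1[o:9][c:2](-c2ccccc2)[n:3][n:8]1C(F)F>>O=[C:4]=[O:9].FC(F)[N-:8][N+:3]#[C:2]c1ccccc1`, atom by atom, from one side to the other?

Start with the groups on the atoms that matter. A phenyl group sits on C2, a difluoromethyl group sits on N8, and C4 carries a carbonyl oxygen outside the ring.

The step drawn here, read from left to right, is a loss of carbon dioxide from a 1,3,4-oxadiazol-2(3H)-one to a nitrile imine.

On the left stands one molecule, `O=[c:4]1[o:9][c:2](-c2ccccc2)[n:3][n:8]1C(F)F`, with a five-membered ring of two carbons, two nitrogens and one oxygen. Going round from C4, the ring atoms are O9, C2, N3 and N8, and N8 closes back onto C4. The ring oxygen O9 therefore links the two ring carbons, while the two nitrogens are bonded to each other. This molecule is drawn with no formal charges.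

On the right stand two separate molecules. One is carbon dioxide, `O=[C:4]=[O:9]`, made of C4, O9 and the carbonyl oxygen. The other is the open chain `FC(F)[N-:8][N+:3]#[C:2]c1ccccc1`, in which C2 is bonded to N3 and N3 to N8.

Two bonds break, C2-O9 and N8-C4. Both are ring bonds, and cutting them divides the ring into a two-atom piece, C4 and O9, and a three-atom piece, C2, N3 and N8. The product side has no bond between atoms that were apart in the ring. What differs is how the surviving bonds are drawn: C4-O9 is a double bond in carbon dioxide, and C2-N3 is a triple bond in the chain. N3 now carries a formal positive charge and N8 a formal negative one.

A reaction energy is the difference between the separate, relaxed molecules of the two sides; electronic energies in the gas phase are used throughout; the two levels differ in how the energy is computed, not in the structures: the geometries are those of B3LYP-D3(BJ)/def2-SVP.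

For this step the calculation gives a reaction energy of 36.8 kcal/mol at B3LYP/def2-SVP and of 41.4 kcal/mol at B3LYP-D3(BJ)/def2-SVP: the reaction energy shifts by +4.6 kcal/mol.

Among the 111 steps counted for this class, the shift has a median of +4.6 kcal/mol, eight of ten from +3.9 kcal/mol to +5.1 kcal/mol; this step is among those counted and lies inside that span.

For a further step in this class, add 4.6 kcal/mol to its reaction energy at B3LYP/def2-SVP to estimate the one at B3LYP-D3(BJ)/def2-SVP, give or take 0.7 kcal/mol, that span's farthest reach from its median; it is the shift's spread that the margin measures: how near either level comes to the true value is another matter.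

Worked on this step, 36.8 kcal/mol plus 4.6 kcal/mol makes 41.4 kcal/mol: the value at B3LYP-D3(BJ)/def2-SVP, to the tenth.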